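At the reactant end of the path, before any bond has started to change, the molecule is `C[C@H]1OC=C1c1cccnc1`, and the whole reaction, with its reacting atoms labelled, is drawn as `C[C@H:4]1[O:9][CH:7]=[C:6]1c1cccnc1>>C/[CH:4]=[C:6](/c1cccnc1)[CH:7]=[O:9]`. The step drawn here, read from left to right, is a four-electron ring opening of a 2H-oxete.

The reactant holds one four-membered ring, made up of one oxygen and three carbons. Going round it from the oxygen, O9 is bonded to C4 and to C7, C7 is joined to C6 by a double bond, and C6 is joined back to C4 by a single bond. The ring thus contains one carbon-carbon double bond and one saturated carbon, C4.

Each ring atom can now be read for what it bears. C4 carries a methyl group and a hydrogen, and its configuration is defined in the drawing. C6 carries a pyridine ring, attached through a ring carbon whose nitrogen stands two ring bonds away from the point of attachment. C7 carries a hydrogen. O9 carries no substituent and has C4 on one side and C7 on the other. No atom of the methyl group or of the pyridine ring is among the labelled atoms.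

The other end of the reaction is the open-chain unsaturated aldehyde `C/[CH:4]=[C:6](\[CH:7]=[O:9])c1cccnc1`. Following the labels across the arrow, the one bond that breaks is O9-C4, and the ring opens there. O9-C7 rises to a double bond, and these two atoms become the aldehyde group. C6-C4 rises to a double bond. C7-C6 drops to a single bond. The four bonds that change are therefore the four bonds of the ring, and no bond forms between atoms that were unbonded in the reactant. No hydrogen changes its carbon.

In the product, C6 bears the pyridine ring and the aldehyde carbon C7, and it is doubly bonded to C4. C4 keeps its methyl group and its hydrogen but is no longer a stereocentre. The double bond as drawn places the methyl group on the same side as the aldehyde group and across from the pyridine ring.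

At B3LYP-D3(BJ)/def2-SVP in the gas phase: electronic energies, counted from the minimum at the reactant end of the path; a bond's progress is the share made of its change in Wiberg bond order between the path's two ends. This step's barrier is 27.9 kcal/mol and its reaction energy -21.1 kcal/mol. The saddle point has O9-C4 at 2.05 Å (bond order 0.46). The 209 steps of its class, computed alike, have a median of 48% for how far the breaking bond has come at the saddle point, and eight of ten lie between 45% and 57%; here it is 53%: this step lies inside that span. Halved at the median of their reaction energies, -27.6 kcal/mol, these steps show a median of 48% at the saddle points of the more downhill half and of 50% in the other half: 2 points apart, the more downhill half the less far along, but step by step the tie is weak (a correlation of +0.23 between reaction energy and progress; under +0.50): in this class the two halves do not part clearly; this step is of the less downhill half. Over 87 classes computed alike the classes' saddle points lie at a median of 27% in the most downhill third of the classes, by their median reaction energies (-107.9 kcal/mol to -31.5 kcal/mol), of 39% in the middle third and of 51% in the third at the uphill end (-9.5 kcal/mol to +39.7 kcal/mol); this step's class, at -27.6 kcal/mol, stands in the middle third; for related steps textbooks know this direction, the more downhill the earlier the saddle point, as the Hammond postulate. A next step of this step's class has 9 points to allow for around the class's median: eight of ten or more of its steps keep within that.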